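What could the forecaster see, and what was hidden from it? It saw the drawn reactant `C=[CH:9][C:1](=[O:8])[N:3](O)[OH:10]`, the two drawn products `C=[C:9]=[CH:1][OH:8]` and `O[N:3]=[O:10]`, and which bonds change. It saw no length, no bond order and no energy.

What do the drawings alone demand? In the reactant C1 carries O8 as a carbonyl oxygen, the nitrogen N3 and the vinylic carbon C9. N3 bears two hydroxyl groups, and one of them is O10 with H10. In the products N3-C1 breaks, C9-H9 breaks and O10-H10 breaks. C1-H9 forms and O8-H10 forms. Between the two drawings C1-C9 rises to a double bond, N3-O10 rises to a double bond, and C1-O8 drops to a single bond. So one molecule becomes two, and two hydrogens change partners.

How did the forecaster get from there to a barrier? The forecaster reasoned that the nitrogen side was the easy part, with a carbon-nitrogen bond eager to break. It expected the cost to lie in the shift of a hydrogen between neighbouring carbons, which it pictured as a bridged three-centre arrangement with poor overlap. The forecaster argued that so many bonds changing at once in a small cyclic array should make the barrier very high. For the geometry it expected the carbon-nitrogen bond to be largely severed at the transition state. The migrating hydrogen should sit roughly between the two carbons, and its new bond to C1 should be somewhat stretched. The forecaster concluded that the transition state would be late, since it thought the leaving group mostly gone and the products' bonding largely established.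

What has to be known before any number is trusted? Whose it is and how it was obtained.

The RGD1 data set gives the saddle point and the energies: electronic energies at B3LYP-D3/TZVP in the gas phase, each side as the set optimised it, each molecule on its own. Ours, on the set's geometries, are the bond orders (Wiberg, IAO basis) and the IAO charges, at B3LYP-D3(BJ)/def2-SVP. The set assigned the saddle point to this reaction with a trained classifier, and it reports no path followed from it at a DFT level.

Where do the atoms sit? The calculation gives O8-H10 at 1.54 Å and C1-H9 at 1.17 Å and O10-H10 at 1.03 Å and N3-C1 at 1.82 Å and C9-H9 at 1.69 Å at the transition state. How much bonding goes with those distances? For the hydrogen between the carbons the calculation gives a bond order of 0.63 for C1-H9 and a bond order of 0.23 for C9-H9. For the carbon-nitrogen bond it gives a bond order of 0.57 for N3-C1. For the hydrogen between the oxygens it gives a bond order of 0.67 for O10-H10 and a bond order of 0.19 for O8-H10.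

How far has each bond come? On the carbon-bound hydrogen: C9-H9 has made 76% of its change in bond order, and C1-H9 has made 69% of its change in bond order. On the bond to the leaving nitrogen: N3-C1 has made 51% of its change in bond order. On the oxygen-bound hydrogen: O10-H10 has made 17% of its change in bond order, and O8-H10 has made 18% of its change in bond order. On how these stand to one another: at the transition state, C1-H9 is further along than N3-C1, and at the transition state, N3-C1 is further along than O10-H10. On all five: the several forming and breaking bonds have made 46% of their change in bond order on average at the transition state.

How high is the saddle point? The calculation gives a barrier above the reactant that comes to 96.9 kcal/mol. Where do the products lie? It gives a reaction energy of 32.3 kcal/mol. And the way back? That shows a reverse barrier above the separate products that comes to 64.6 kcal/mol.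

Now the verdicts, item by item. On the new carbon-hydrogen bond: the blind forecast of 1.32 Å for C1-H9 at the transition state was 0.15 Å too long, which counts as a hit. On the carbon-nitrogen bond: the forecast of 2.10 Å for N3-C1 was 0.28 Å too long. On the position of the saddle point: the blind forecast that the transition state would be late does not hold: the transition state is central. On the height: the blind forecast of 70.0 kcal/mol for the barrier was 26.9 kcal/mol too low.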